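`C(c1cccc2ncccc12)#[C:2][C@@:1]1([OH:7])[C@H:5]([CH3:4])[CH2:3][N:11]([CH3:8])[C@H:9]([CH3:10])[CH2:6]1`

Look first at what hangs on this ring. C1 carries the hydroxyl oxygen O7 and also the alkyne carbon C2, and that alkyne leads out to a quinoline ring. Its neighbour C5 carries the methyl C4. On the far side, C9 carries the methyl C10, and the ring nitrogen N11, bonded to C9 and C3, carries the methyl C8. Only C3 and C6 are plain methylene carbons. Here is the molecule: `C(c1cccc2ncccc12)#[C:2][C@@:1]1([OH:7])[C@H:5]([CH3:4])[CH2:3][N:11]([CH3:8])[C@H:9]([CH3:10])[CH2:6]1`.

No bond forms or breaks: this is a piperidine ring passing out of its chair. The moving part is the chain C9-C6-C1-C5-C3-N11, which runs around the whole ring, and the bond N11-C9 closes the loop. Every ring atom takes part in the fold, and each substituent rides along on its ring atom. The quinoline, held out on its alkyne, swings with C1 at the end of that arm. C1, C5 and C9 are stereocentres, each drawn with a fixed hand, and the fold leaves those hands alone.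

A neural network potential named OrbMol v2 produced geometries and energies. The drawing leaves several things open. Which chair does the ring start from, and which groups are axial or equatorial in it? What form does the ring reach at the far end of the step? How deeply is the ring puckered along the way? Does N11 stay pyramidal as the ring folds? And what does the step cost in energy?

The chair is the one in which C10 on C9 is equatorial, O7 on C1 is equatorial, C2 on C1 is axial, C4 on C5 is axial and C8 on N11 is equatorial. A chair with an axial group need not be the lower of the ring's two chairs. From the chair the ring moves to a boat-like form. The potential aims to copy ωB97M-V in def2-TZVPD. The ring's puckering amplitude goes from 0.58 Å in the chair to 0.58 Å at the transition state and to 0.71 Å in the boat-like form. In the chair the total of the bond angles around N11 is about 330°, at the transition state 350°, in the boat-like form about 340°.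

The measure is gas-phase electronic energy, from the starting minimum, if nothing else is said. On its way out of the chair the ring passes through a saddle point 12.0 kcal/mol above the start in electronic energy and faces a barrier of 12.3 kcal/mol in free energy at 298 K, Grimme's treatment of low modes. The path began from a single starting conformer. The end lies 7.7 kcal/mol above the start in electronic energy. The free energy of the step at 298 K comes to 7.9 kcal/mol. The boat-like form, once reached, sits behind a return barrier of 4.3 kcal/mol in electronic energy. The step stops before the opposite chair, which was not calculated.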